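Start with the groups on the drawing. In `[CH:6]#[C:2]SC`, C2 carries a sulfur with a methyl group on it, and C6, the other end of the triple bond, carries a hydrogen. In `[BH:7]1OCCO1`, B7 sits between two ring oxygens and carries H7. Drawn out in full, the step is `CS[C:2]#[CH:6].C1CO[BH:7]O1>>CS/[CH:2]=[CH:6]/[B:7]1OCCO1`.

The step drawn here, read from left to right, is a hydroboration of an alkyne by a free monomeric borane, boron and hydrogen adding to one side over four centres. Partner A is `[CH:6]#[C:2]SC`, which bears C2 and C6, and partner B is `[BH:7]1OCCO1`, which bears H7 and B7.

Reading left to right, C6-B7 forms, C2-H7 forms and B7-H7 breaks, and C6-C2 is drawn triple on one side and double on the other. Boron ends up on C6, the carbon away from the sulfur, and H7 ends up on C2, the carbon bearing the sulfur. The methyl group, the sulfur, the ring and the hydrogen on C6 all come through as drawn. That leaves plain questions for anyone planning this step. How far has each of the three bonds come at the transition state? Which partner gives up electrons on the way there? What does it cost to bend each partner into shape?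

In the optimised structure of the transition state, the calculation finds lengths of 1.71 Å for C6-B7 and 1.78 Å for C2-H7 and 1.28 Å for B7-H7 at the transition state. For scale, the product end has C6-B7 measuring 1.54 Å at the product end of the path and C2-H7 measuring 1.10 Å, and partner B starts with B7-H7 measuring 1.20 Å at the reactant end of the path. The motion over the top shows up as a single imaginary frequency of 679i cm-1, and of the stretching of the three forming and breaking bonds in the imaginary mode, C2-H7 makes up 88%.

Next, the yardstick for progress: bond orders are Wiberg bond orders in the IAO basis and charges are IAO charges, at B3LYP-D3(BJ)/def2-SVP. By that measure, C6-B7 has made 60% of its change in bond order at the transition state, C2-H7 has made 17% of its change in bond order and B7-H7 has made 28% of its change in bond order. Between the two forming bonds, at the transition state, C2-H7 is less advanced than C6-B7. Across the three bonds, on average the three forming and breaking bonds stand at 35% of their change in bond order at the transition state, and the saddle point is early. Along the path the bonds change in one stage.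

Which way does the charge go? Partner A has given up 0.28 e of charge at the transition state, and partner B has taken up 0.28 e of charge at the transition state. On the sulfur-bearing carbon, the calculation has a charge of -0.20 e on C2 at the reactant end of the path and a charge of -0.04 e on C2 at the transition state. And the frontier orbitals? The gap from the HOMO of partner B to the LUMO of partner A at B3LYP-D3(BJ)/def2-SVP, 7.6 eV, is larger than the gap from the HOMO of partner A to the LUMO of partner B at B3LYP-D3(BJ)/def2-SVP, 7.0 eV.

Now for the energies: here the level is PBE0-D3(BJ)/def2-SVP//B3LYP-D3(BJ)/def2-SVP in the gas phase, energies are told in electronic energy and a barrier is measured from the complex of the two partners, save where something else is named. Getting over the top means facing a barrier that comes to 32.0 kcal/mol in electronic energy above the complex of the two partners at PBE0-D3(BJ)/def2-SVP//B3LYP-D3(BJ)/def2-SVP in the gas phase.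

Then the bill for bending the two partners: the electronic distortion energy of partner B at B3LYP-D3(BJ)/def2-SVP in the gas phase, 28.5 kcal/mol, is larger than that of partner A, 12.0 kcal/mol. The 12.0 kcal/mol of electronic energy to distort partner A, the 28.5 kcal/mol of electronic energy to distort partner B and the electronic interaction energy of -10.0 kcal/mol between them add up to the barrier of 30.5 kcal/mol in electronic energy above the separated molecules at B3LYP-D3(BJ)/def2-SVP in the gas phase.

As for where the step ends, the calculation has a -54.4 kcal/mol reaction energy in electronic energy between the minima at the two ends of the path at PBE0-D3(BJ)/def2-SVP//B3LYP-D3(BJ)/def2-SVP in the gas phase. On the same geometries the more reliable ωB97M-V/def2-TZVP gives this step a barrier of 33.0 kcal/mol above the separated molecules and a reaction energy of -47.1 kcal/mol.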